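The forecaster could see the drawn structures, the list of bonds that change, and the method and medium to be used. It could see no energy, no length and no optimised geometry. The starting material is `CC(C)(CN)C(=O)O`, an amino acid with a quaternary carbon in the middle that carries two methyl groups, the aminomethyl arm and the carboxyl group. The product is `[H]/N=C/C(C)(C)C(O)O`. With the reacting atoms labelled the step reads `CC(C)([C:4](O)=[O:8])[CH2:1][NH2:9]>>[H]/[N:9]=[CH:1]/C(C)(C)[CH:4](O)[OH:8]`.

Reading the drawings gives the bookkeeping. H1 sits on C1, the carbon next to nitrogen, and ends up on the carboxyl carbon: C1-H1 breaks and C4-H1 forms. H9 sits on the amine nitrogen and ends up on the carbonyl oxygen: N9-H9 breaks and O8-H9 forms. C1-N9 rises to a double bond, and C4-O8 drops to a single bond. The amine end becomes an imine and the acid end becomes a carbon bearing two hydroxyl groups. The reacting atoms form a ring of six atoms at the transition state.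

From these structures the forecaster reasoned that the hydrogen leaving C1 would travel like a hydride while the amine hydrogen would move as a proton. It thought the product pair of groups would be much poorer in energy than the amine and acid it comes from, and it expected the barrier to be large for that reason. The forecaster argued that C1 and C4 hang on the same quaternary carbon, so that the hydrogen shift would have to pass through a tight arrangement and cost extra. It expected some help from the nitrogen lone pair pushing H1 out and from the carbonyl oxygen pulling H9 over. The forecaster judged that nothing else would stabilise the crossing. Because it thought the step costly in energy overall, it expected a transition state that looks like the product. The new bond from C4 to H1 should then already be fairly short, and the forecaster pictured the bond from N9 to H9 as clearly stretched.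

Now the calculation, starting with geometry. In the starting minimum the two bonds to be given up are ordinary, with C1-H1 at 1.11 Å at the reactant end of the path and N9-H9 at 1.02 Å. At the saddle point the carbon-to-carbon transfer shows C1-H1 at 1.76 Å at the transition state and C4-H1 at 1.34 Å. On that new bond, the forecast of 1.35 Å for C4-H1 was 0.01 Å too long, which counts as a hit. The other hydrogen is found with N9-H9 at 1.07 Å and O8-H9 at 1.64 Å. The forecast of 1.25 Å for N9-H9 was 0.18 Å too long.

Bond orders put the same question in another currency; charges are IAO charges and bond orders are Wiberg bond orders in the IAO basis, at B3LYP-D3(BJ)/def2-SVP. For the hydrogen moving between the carbons, C1-H1 has covered 73% of the way to its product bond order at the transition state, and C4-H1 has covered 62% of the way to its product bond order. For the hydrogen moving from nitrogen to oxygen, N9-H9 has covered 22% of the way to its product bond order, and O8-H9 has covered 19% of the way to its product bond order. As for the sequence, along the path C1-H1 changes before N9-H9, and along the path N9-H9 and O8-H9 change together. The vibration that carries the molecule over the top has a single imaginary frequency of 1050i cm-1; of the stretching of the four forming and breaking bonds in the imaginary mode, C4-H1 makes up 48%, and of the stretching of the four forming and breaking bonds in the imaginary mode, C1-H1 makes up 42%. Across all four bonds, on average the four forming and breaking bonds stand at 44% of their change in bond order at the transition state. Regarding where the saddle point sits on the way, the blind forecast that the transition state would be late does not hold: the saddle point is central.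

What remains is the cost. For the energies, energies are given in electronic energy at ωB97M-V/def2-TZVP//B3LYP-D3(BJ)/def2-SVP in the gas phase, unless something else is named, and a barrier is counted from the minimum at the reactant end of the path. The product end comes with a reaction energy of 22.3 kcal/mol in electronic energy between the minima at the two ends of the path at ωB97M-V/def2-TZVP//B3LYP-D3(BJ)/def2-SVP in the gas phase. The climb to the saddle point comes out as a 71.7 kcal/mol barrier in electronic energy above the minimum at the reactant end of the path at ωB97M-V/def2-TZVP//B3LYP-D3(BJ)/def2-SVP in the gas phase. Against that figure, the blind forecast of 58.0 kcal/mol for the barrier in electronic energy above the minimum at the reactant end of the path at ωB97M-V/def2-TZVP//B3LYP-D3(BJ)/def2-SVP in the gas phase was 13.7 kcal/mol too low.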